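Which bonds have to be made and which broken in `C[Si](C)(C)/[CH:9]=[CH:5]/[CH2:1][B:2](C)C>>C[Si](C)(C)[C@H:9]([B:2](C)C)[CH:5]=[CH2:1]`? As drawn, from left to right, this step is a 1,3-borotropic shift of an allylboron compound. Read the labels and you have your answer: B2 passes from C1 to C9, so B2-C9 forms and B2-C1 breaks. What are you looking at on the left? It is an open chain of three carbons, C1, C5 and C9, and you can take it atom by atom. C1 is a methylene group that carries the boron atom B2, and B2 bears two methyl groups. C5 and C9 share a double bond, each of them with one hydrogen, and C9 carries a trimethylsilyl group, drawn trans to C1 across that double bond. And on the right? You now have a single carbon, C9, with four different partners: the trimethylsilyl group, the dimethylboryl group, C5 and a hydrogen, and the drawing gives this stereocentre one defined configuration. What happens to the carbon chain itself? C5-C9 drops to a single bond and C1-C5 rises to a double bond, and you can read C5 and C1 on the right as a vinyl group on C9, with C1 as its terminal methylene end.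

All energies are electronic energies in the gas phase; each reaction energy is taken between the reactant and the product, each at its lowest located minimum; one set of geometries, optimised at B3LYP-D3(BJ)/def2-SVP, serves both levels. The reaction energy of this step is 0.3 kcal/mol at B3LYP/def2-SVP, -3.5 kcal/mol at B3LYP-D3(BJ)/def2-SVP, a shift of -3.8 kcal/mol; the reaction energy's sign turns between the two levels. In this class, with 211 steps counted, shifts run from -2.9 kcal/mol to -0.8 kcal/mol in eight cases of ten, with a median of -1.9 kcal/mol; among those counted, this step lies under that span. On a further step of the class, its reaction energy at B3LYP/def2-SVP less 1.9 kcal/mol stands for the one at B3LYP-D3(BJ)/def2-SVP, usually to within 1.1 kcal/mol, that span's farthest reach from its median; the margin tells how well the one level can stand in for the other in this class, not how accurate either is. On this step: 0.3 kcal/mol less 1.9 kcal/mol gives -1.6 kcal/mol, against -3.5 kcal/mol at B3LYP-D3(BJ)/def2-SVP, a gap of 1.9 kcal/mol, outside the margin.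

How often such an estimate holds was counted on some computed cases of the class; for further cases it may hold less often.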